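`[H]/N=[C:4]1\[O:8][CH2:3][CH2:2]1`

The bonds that change lie in a ring of four reacting atoms at the saddle point: C4, C2, C3 and O8. The starting molecule `[H]/N=[C:4]1\[O:8][CH2:3][CH2:2]1` carries these atoms in an oxygen-containing ring, with an imine nitrogen attached to C4 from outside. The step, `[H]/N=[C:4]1\[O:8][CH2:3][CH2:2]1>>[CH2:3]=[CH2:2].N=[C:4]=[O:8]`, splits this molecule into `[CH2:3]=[CH2:2]` and `N=[C:4]=[O:8]`. C4-C2 breaks and C3-O8 breaks. C2-C3 rises to a double bond, and C4-O8 rises to a double bond. Nitrogen keeps its double bond to C4 on both sides of the arrow.

What remains open is a matter of energy. How high is the saddle point above the starting minimum? How does that height differ among the levels applied to it? The saddle point and the minima on both sides were optimised at B3LYP-D3(BJ)/def2-SVP, and every other level enters as a single point on those structures. As a convention for what comes next, energies are given in electronic energy at B3LYP-D3(BJ)/def2-SVP in the gas phase, unless something else is named, and a barrier is counted from the minimum at the reactant end of the path.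

The barriers are taken in turn, beginning with the geometry's own level: on the geometries optimised at B3LYP-D3(BJ)/def2-SVP, the saddle point's and those of the minima on both sides, the barrier in electronic energy above the minimum at the reactant end of the path in the gas phase comes to 53.1 kcal/mol at B3LYP-D3(BJ)/def2-SVP, 53.6 kcal/mol at B3LYP/def2-SVP, 57.1 kcal/mol at M06-2X/def2-TZVP and 56.2 kcal/mol at ωB97M-V/def2-TZVP.

The reaction energies are a separate matter. The geometry's own level yields a -6.7 kcal/mol reaction energy in electronic energy between the minima at the two ends of the path at B3LYP-D3(BJ)/def2-SVP in the gas phase. The next level has a -7.9 kcal/mol reaction energy in electronic energy between the minima at the two ends of the path at B3LYP/def2-SVP//B3LYP-D3(BJ)/def2-SVP in the gas phase. Then comes a -5.2 kcal/mol reaction energy in electronic energy between the minima at the two ends of the path at M06-2X/def2-TZVP//B3LYP-D3(BJ)/def2-SVP in the gas phase. The remaining entry is a -4.6 kcal/mol reaction energy in electronic energy between the minima at the two ends of the path at ωB97M-V/def2-TZVP//B3LYP-D3(BJ)/def2-SVP in the gas phase.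

The shifts of the barrier against the geometry's own level come next, in the same order of levels. For this saddle point, in electronic energy in the gas phase, the change from B3LYP-D3(BJ)/def2-SVP to B3LYP/def2-SVP//B3LYP-D3(BJ)/def2-SVP moves the barrier, counted from the minimum at the reactant end of the path, by 0.6 kcal/mol, which counts as about the same. With the next level in the series, in electronic energy in the gas phase, the change from B3LYP-D3(BJ)/def2-SVP to M06-2X/def2-TZVP//B3LYP-D3(BJ)/def2-SVP raises the barrier, counted from the minimum at the reactant end of the path, by 4.0 kcal/mol. Finally, in electronic energy in the gas phase, the change from B3LYP-D3(BJ)/def2-SVP to ωB97M-V/def2-TZVP//B3LYP-D3(BJ)/def2-SVP raises the barrier, counted from the minimum at the reactant end of the path, by 3.2 kcal/mol.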